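Look at the step in front of you: `CCC[C:2]([O:8][CH2:6][C:9]#[CH:7])=[CH2:3]>>CCC[C:2](=[O:8])[CH2:3][CH:7]=[C:9]=[CH2:6]`.

The step drawn here, read from left to right, is a propargyl Claisen-type [3,3]-sigmatropic rearrangement to an allene.

Which bonds have to be made and broken? C3-C7 is the new bond, and O8-C6 is the bond that is lost. What is the molecule on the left? It is an ether: O8 links C2, the inner carbon of a terminal carbon-carbon double bond, to C6, a methylene carbon that carries the alkyne. C3 is the methylene end of that double bond, C7 is the terminal alkyne carbon with its one hydrogen, and C2 bears a propyl chain. And the molecule on the right? It is a ketone that also holds an allene. C2-O8 rises to a double bond, and C3-C2 drops to a single bond. C9-C7 drops from a triple to a double bond, and C6-C9 rises to a double bond, with C6 as the methylene end of the allene. At the transition state the reacting atoms form a ring of six atoms: C3, C2, O8, C6, C9 and C7.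

The two reaction energies told here are taken between the reactant and the product, each at its lowest located minimum, as the product side's energy less the reactant side's; energies, geometries and harmonic frequencies alike come from B3LYP-D3(BJ)/def2-SVP, gas phase; in this class one molecule becomes another. The correction of this step is -0.4 kcal/mol: its reaction energy is -27.1 kcal/mol in electronic energy and -27.5 kcal/mol with zero-point energy. Every vibration keeps some energy even at absolute zero, its zero-point energy; no molecule is gained or lost here, so the correction reflects stiffer or softer vibrations, not more or fewer of them. Class aside, over 14,077 computed steps in which one molecule becomes another, none larger than 26 non-hydrogen atoms, around a median of 0.0 kcal/mol, four in five of the corrections lie from -0.9 kcal/mol to +1.8 kcal/mol; where no class is known, nothing is added to the electronic reaction energy; keep a margin of 1.8 kcal/mol. Among 197 counted steps of this class the median correction is -0.9 kcal/mol; -1.2 kcal/mol to -0.3 kcal/mol holds four in five; this step's own correction lies inside that range. On a further step of the class the estimate of the reaction energy with zero-point energy is its electronic reaction energy less 0.9 kcal/mol, give or take 0.6 kcal/mol, as far as that range reaches from the median; neither margin says how accurate a reaction energy is at this level: each measures the spread of the correction. Here the rule by the count of molecules leaves -27.1 kcal/mol as it stands, and the calculation gives -27.5 kcal/mol: a gap of 0.4 kcal/mol, inside that rule's margin of 1.8 kcal/mol. By the class's rule the estimate is -27.1 kcal/mol less 0.9 kcal/mol, or -28.0 kcal/mol: a gap of 0.5 kcal/mol to the computed -27.5 kcal/mol, inside that rule's margin of 0.6 kcal/mol; the nearer estimate is the coarser one.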